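`C[CH3:9].O=[C:5]=[N:4]O`

The bonds to make and break, C9-C5, H9-N4 and C9-H9, can all be read from the labels of `C[CH3:9].O=[C:5]=[N:4]O>>C[CH2:9][C:5](=O)[NH:4]O`. What changes in this step is this: a carbon-carbon bond forms, a hydrogen-nitrogen bond forms, a carbon-hydrogen bond breaks and a carbon-nitrogen double bond becomes a single bond; the class of this step holds steps that start from two molecules, taken from a public data set and computed anew, that share one pattern of such changes with it. In the steps of one class the same bonds change and the same ones share an atom; the members have at most 10 non-hydrogen atoms.

Take the two molecules as drawn. Ethane, `C[CH3:9]`, has no functional group at all: C9 bears three hydrogens, H9 among them, and one methyl group, and its two carbons are alike as drawn. The partner, hydroxy isocyanate, `O=[C:5]=[N:4]O`, is a short chain with C5 in the middle. C5 carries two double bonds, one to an oxygen and one to N4, and bears no hydrogen. N4 bears a hydroxyl group and no hydrogen either, and the only hydrogen in this molecule sits on the hydroxyl oxygen.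

C9-H9 breaks, and H9 goes to nitrogen in the new H9-N4 bond. C9-C5 is the other new bond, and N4-C5 drops to a single bond. At the saddle point, C9, H9, N4 and C5 make up a ring of four atoms. Two molecules go in, one comes out, and no atom is lost. The product, `C[CH2:9][C:5](=O)[NH:4]O`, is a hydroxamic acid: C5 now bears an ethyl group, and N4 bears the former H9 beside its hydroxyl group.

Gas phase, electronic energies, barriers from the separated molecules; the geometries come from B3LYP-D3(BJ)/def2-SVP. This step's barrier is 55.8 kcal/mol at B3LYP/def2-SVP and 52.1 kcal/mol at B3LYP-D3(BJ)/def2-SVP: it moves by -3.7 kcal/mol. Among the 76 steps of its class computed alike the median move is -4.4 kcal/mol; between -6.0 kcal/mol and -3.3 kcal/mol lie eight of ten: this step lies inside that span. What carries over to a next step computed alike is the barrier at B3LYP/def2-SVP plus the class's median, with an allowance of 1.6 kcal/mol, as an estimate of the barrier at B3LYP-D3(BJ)/def2-SVP: the sum lay that near in eight of ten or more of the steps counted. For this step the sum of 55.8 kcal/mol and the median is 51.4 kcal/mol; the barrier at B3LYP-D3(BJ)/def2-SVP is 52.1 kcal/mol, 0.7 kcal/mol away, within the allowance; without the median the distance is 3.7 kcal/mol. This step is one of the 76 steps counted.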